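`[H]/N=[CH:5]\[C:4](=[CH:1]\OC)[NH2:2]`

On C4 of the reactant sit an amino group, with its nitrogen N2, and the imine carbon C5, while C1, joined to C4 by a double bond, bears a methoxy group and one hydrogen: `[H]/N=[CH:5]\[C:4](=[CH:1]\OC)[NH2:2]>>[H]/N=[CH:5]\[CH:1](OC)[C-:4]=[NH2+:2]`. In this step, as in every member of its class, a carbon-carbon bond forms, a carbon-carbon bond breaks, a carbon-nitrogen single bond becomes a double bond and a carbon-carbon double bond becomes a single bond; the members are steps that start from one molecule, all from a public data set and recomputed here. For the class it counts which bonds change and which of them share an atom, nothing else in the molecule; no member has more than 10 non-hydrogen atoms. The reactant is an open chain with no formal charge: a terminal imine, with one hydrogen on its nitrogen and one on C5, attached through C5 to a carbon-carbon double bond. C4 is the inner carbon of that double bond and C1 the outer one, so the amino nitrogen and the methoxy oxygen stand on neighbouring carbons. The imine carbon C5 changes its partner: C4-C5 breaks and C1-C5 forms, which places the imine unit on C1 in place of C4. In the same step C4-C1 drops to a single bond and C4-N2 rises to a double bond. C4 carries three of the four bonds that change. At the saddle point C1, C4 and C5 form a three-membered ring, with N2 outside it. In the product C1 is a saturated carbon bearing the new bond to C5, while C4, with no hydrogen and only C1 and N2 as neighbours, carries a formal negative charge, and N2, with two hydrogens, a formal positive charge. In this class one molecule passes through the saddle point; level, geometries and harmonic frequencies: B3LYP-D3(BJ)/def2-SVP, gas phase; both barriers count from the minimum at the reactant end of the path. The energy that vibrations keep at absolute zero, the zero-point energy, differs between starting point and saddle point: that difference is added to the electronic barrier. For this step the calculation gives 56.9 kcal/mol in electronic energy and 55.3 kcal/mol with zero-point energy: its correction is -1.6 kcal/mol. The class is counted over 110 steps: their median correction is -2.0 kcal/mol, and four in five of them fall between -2.6 kcal/mol and -1.6 kcal/mol; the step told here lies at the upper end of that range. An estimate for a further step of the class: its electronic barrier with 2.0 kcal/mol taken off, give or take 0.6 kcal/mol; at least four counted steps in five bear that out. Tried on this step: 56.9 kcal/mol with 2.0 kcal/mol taken off comes to 54.9 kcal/mol; the calculation gives 55.3 kcal/mol: 0.4 kcal/mol off, inside the margin.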